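In `N#CC/[CH:5]=[S+:4]/[O-:8].COC(=O)[C:2]#[C:7]C(F)(F)F>>COC(=O)[C:2]1=[C:7](C(F)(F)F)[O:8][S:4][C@@H:5]1CC#N`, two bonds have to be made, C5-C2 and O8-C7. C5-S4 drops to a single bond as drawn, and C2-C7 drops from a triple to a double bond. The five atoms C2, C7, O8, S4 and C5 end up in one ring, with the ester group on C2, the trifluoromethyl group on C7 and the cyanomethyl group on C5. The step drawn here, read from left to right, is a 1,3-dipolar cycloaddition of a sulfine (a thiocarbonyl oxide) to an alkyne.

How high is the barrier to this step? Is that one number, or does it depend on the kind of energy quoted? And what becomes of it when the same geometries are taken to other levels? Unless something else is named, an energy here is an electronic energy at ωB97M-V/def2-TZVP on geometries from B3LYP-D3(BJ)/def2-SVP in the gas phase, and a barrier is counted from the separated molecules. The calculation assigns the step a 13.1 kcal/mol barrier in electronic energy above the separated molecules at ωB97M-V/def2-TZVP//B3LYP-D3(BJ)/def2-SVP in the gas phase.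

The bare electronic energy is the bottom rung of a ladder of further terms. Zero-point energy is the vibrational energy that a molecule retains even in its lowest vibrational state. With that term included, the step carries a 13.8 kcal/mol barrier in electronic energy with zero-point energy above the separated molecules at ωB97M-V/def2-TZVP//B3LYP-D3(BJ)/def2-SVP in the gas phase. Enthalpy is the next rung, and there the computed figure is a 13.4 kcal/mol barrier in enthalpy above the separated molecules at ωB97M-V/def2-TZVP//B3LYP-D3(BJ)/def2-SVP in the gas phase. Free energy is the rung beyond it, where the same saddle point stands at a 28.1 kcal/mol barrier in free energy (harmonic, 1 atm) above the separated molecules at ωB97M-V/def2-TZVP//B3LYP-D3(BJ)/def2-SVP in the gas phase. For comparison, going from electronic energy to free energy (harmonic, 1 atm) at B3LYP-D3(BJ)/def2-SVP in the gas phase raises the barrier, counted from the separated molecules, by 15.1 kcal/mol. A different treatment of the low modes gives a 28.6 kcal/mol barrier in free energy (low modes after Grimme, 1 atm) above the separated molecules at ωB97M-V/def2-TZVP//B3LYP-D3(BJ)/def2-SVP in the gas phase. The standard state is the remaining choice on the ladder. Back with the harmonic treatment, the step has a 26.2 kcal/mol barrier in free energy (harmonic, 1 M) above the separated molecules at ωB97M-V/def2-TZVP//B3LYP-D3(BJ)/def2-SVP in the gas phase, and with the low modes treated the other way it has a 26.7 kcal/mol barrier in free energy (low modes after Grimme, 1 M) above the separated molecules at ωB97M-V/def2-TZVP//B3LYP-D3(BJ)/def2-SVP in the gas phase. Each of these figures belongs to one and the same saddle point, and the structures have stayed as they were.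

Now the electronic energy alone returns, on unchanged geometries, and the level of theory is what varies. With the saddle point and the minima on both sides kept as optimised at B3LYP-D3(BJ)/def2-SVP, the barrier in electronic energy above the separated molecules in the gas phase comes to 2.2 kcal/mol at B3LYP-D3(BJ)/def2-SVP, 12.1 kcal/mol at B3LYP/6-31G(d), 10.2 kcal/mol at PBE0-D3(BJ)/def2-TZVP, 16.8 kcal/mol at ωB97X-D/def2-TZVP and 13.1 kcal/mol at ωB97M-V/def2-TZVP. Each of these can also be set against the level of the geometries. Taking them in turn, going from B3LYP-D3(BJ)/def2-SVP to B3LYP/6-31G(d)//B3LYP-D3(BJ)/def2-SVP, in electronic energy in the gas phase, raises the barrier, counted from the separated molecules, by 9.8 kcal/mol. In the same way, going from B3LYP-D3(BJ)/def2-SVP to PBE0-D3(BJ)/def2-TZVP//B3LYP-D3(BJ)/def2-SVP, in electronic energy in the gas phase, raises the barrier, counted from the separated molecules, by 8.0 kcal/mol. Finally, going from B3LYP-D3(BJ)/def2-SVP to ωB97X-D/def2-TZVP//B3LYP-D3(BJ)/def2-SVP, in electronic energy in the gas phase, raises the barrier, counted from the separated molecules, by 14.6 kcal/mol.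

Beyond the saddle point the path ends at the five-membered ring of `COC(=O)C1=C(C(F)(F)F)OS[C@@H]1CC#N`. The step has a reaction energy of -65.0 kcal/mol in electronic energy between the minima at the two ends of the path at B3LYP-D3(BJ)/def2-SVP in the gas phase. The calculation also finds a reaction energy of -55.9 kcal/mol in electronic energy between the minima at the two ends of the path at ωB97M-V/def2-TZVP//B3LYP-D3(BJ)/def2-SVP in the gas phase.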